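Question: how high is the barrier of this ring opening, and what does each level of theory give on the same saddle point?

In `CCO[C@@H:5]1[C:2](=O)[CH:6]=[C:9]1OC>>CCO/[CH:5]=[C:9](\OC)[CH:6]=[C:2]=O`, C5 carries an ethoxy group and one hydrogen. One ring neighbour of C5 is C2, the carbonyl carbon; the other is C9, which carries a methoxy group and is double-bonded to C6, and C6 carries one hydrogen and closes the four-membered ring by its link to C2. On the right of the arrow the ring is gone. The ethoxy group still stands on C5 and the methoxy group on C9, while C2 and its oxygen form the ketene end of an open chain. Reading across the arrow, C2-C5 breaks. C2-C6 rises to a double bond, C9-C5 rises to a double bond, and C6-C9 drops to a single bond.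

As drawn, from left to right, this step is an electrocyclic ring opening of a cyclobutenone to a vinylketene.

The saddle point and the minima on both sides were optimised at B3LYP-D3(BJ)/def2-SVP, and every other level here is a single point on those geometries. Two questions are open. How high is the barrier at each of these levels, and what reaction energy goes with each of them?

Unless something else is named, an energy here is an electronic energy at B3LYP-D3(BJ)/def2-SVP in the gas phase and a barrier is counted from the reactant at its lowest located minimum. For the ring opening, the calculation arrives at a barrier that comes to 21.2 kcal/mol above the reactant at its lowest located minimum, in electronic energy at B3LYP-D3(BJ)/def2-SVP in the gas phase. Taking one functional with three basis sets, the single points begin with a barrier that comes to 26.3 kcal/mol above the reactant at its lowest located minimum, in electronic energy at ωB97X-D/def2-SVP//B3LYP-D3(BJ)/def2-SVP in the gas phase. The second basis set gives a barrier that comes to 24.7 kcal/mol above the reactant at its lowest located minimum, in electronic energy at ωB97X-D/def2-TZVP//B3LYP-D3(BJ)/def2-SVP in the gas phase. The third gives a barrier that comes to 25.0 kcal/mol above the reactant at its lowest located minimum, in electronic energy at ωB97X-D/6-311+G(d,p)//B3LYP-D3(BJ)/def2-SVP in the gas phase. The one level left gives a barrier that comes to 24.3 kcal/mol above the reactant at its lowest located minimum, in electronic energy at ωB97M-V/def2-TZVP//B3LYP-D3(BJ)/def2-SVP in the gas phase.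

Now the reaction energies, with the levels in the same order. The whole step, taken from the geometry's own level, has a reaction energy that comes to 3.9 kcal/mol between the reactant and the product, each at its lowest located minimum, in electronic energy at B3LYP-D3(BJ)/def2-SVP in the gas phase. The single points start with a reaction energy that comes to 8.2 kcal/mol between the reactant and the product, each at its lowest located minimum, in electronic energy at ωB97X-D/def2-SVP//B3LYP-D3(BJ)/def2-SVP in the gas phase. Next comes a reaction energy that comes to 6.5 kcal/mol between the reactant and the product, each at its lowest located minimum, in electronic energy at ωB97X-D/def2-TZVP//B3LYP-D3(BJ)/def2-SVP in the gas phase. The third basis set gives a reaction energy that comes to 7.1 kcal/mol between the reactant and the product, each at its lowest located minimum, in electronic energy at ωB97X-D/6-311+G(d,p)//B3LYP-D3(BJ)/def2-SVP in the gas phase. The one level left gives a reaction energy that comes to 6.0 kcal/mol between the reactant and the product, each at its lowest located minimum, in electronic energy at ωB97M-V/def2-TZVP//B3LYP-D3(BJ)/def2-SVP in the gas phase.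

What remains is the size of each shift against the level of the geometries, again in the same order. With the first basis set, from B3LYP-D3(BJ)/def2-SVP to ωB97X-D/def2-SVP//B3LYP-D3(BJ)/def2-SVP the barrier, counted from the reactant at its lowest located minimum, rises by 5.1 kcal/mol; both barriers are in electronic energy in the gas phase. With the second, from B3LYP-D3(BJ)/def2-SVP to ωB97X-D/def2-TZVP//B3LYP-D3(BJ)/def2-SVP the barrier, counted from the reactant at its lowest located minimum, rises by 3.5 kcal/mol; both barriers are in electronic energy in the gas phase. With the third, from B3LYP-D3(BJ)/def2-SVP to ωB97X-D/6-311+G(d,p)//B3LYP-D3(BJ)/def2-SVP the barrier, counted from the reactant at its lowest located minimum, rises by 3.8 kcal/mol; both barriers are in electronic energy in the gas phase. For the one level left, from B3LYP-D3(BJ)/def2-SVP to ωB97M-V/def2-TZVP//B3LYP-D3(BJ)/def2-SVP the barrier, counted from the reactant at its lowest located minimum, rises by 3.1 kcal/mol; both barriers are in electronic energy in the gas phase.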